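`FC(F)(F)S[C:1]([O:3][CH2:6][CH:7]=[CH2:4])=[S:8]`

C1 of the starting material carries three groups: O3, which bears an allyl group through C6; S8, joined to C1 by a double bond; and a sulfur atom that holds a trifluoromethyl group. The allyl group ends in the double bond between C7 and C4, and C4 is the third carbon along from O3. The whole step, as drawn, is `FC(F)(F)S[C:1]([O:3][CH2:6][CH:7]=[CH2:4])=[S:8]>>FC(F)(F)S[C:1](=[O:3])[S:8][CH2:4][CH:7]=[CH2:6]`.

As drawn, from left to right, this step is a concerted [3,3] rearrangement of an O-allylic thiono compound to the S-allylic thiolo compound.

What has to change? S8-C4 forms and O3-C6 breaks. C1-O3 rises to a double bond, S8-C1 drops to a single bond, C6-C7 rises to a double bond, and C7-C4 drops to a single bond. At the transition state the reacting atoms form a ring of six atoms, and its shape is a chair.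

None of this gives an energy. How high is the saddle point, and counted from where? Which kind of energy is being quoted? How far does the number move when the kind of energy changes? A sceptic needs the convention settled before accepting anything called the barrier. What follows is electronic energy at ωB97M-V/def2-TZVP on geometries from B3LYP-D3(BJ)/def2-SVP in the gas phase wherever nothing else is named, with each barrier counted from the reactant at its lowest located minimum.

On that convention, the calculation gives a 27.1 kcal/mol barrier at ωB97M-V/def2-TZVP//B3LYP-D3(BJ)/def2-SVP in the gas phase, in electronic energy, above the reactant at its lowest located minimum.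

Is that bare energy the whole account of a vibrating molecule? Zero-point energy is the vibrational energy that a molecule keeps even in its lowest vibrational state. With this term included, the step has a 25.7 kcal/mol barrier at ωB97M-V/def2-TZVP//B3LYP-D3(BJ)/def2-SVP in the gas phase, in electronic energy with zero-point energy, above the reactant at its lowest located minimum.

Enthalpy is the next kind to ask about. Counted that way, the same saddle point shows a 25.4 kcal/mol barrier at ωB97M-V/def2-TZVP//B3LYP-D3(BJ)/def2-SVP in the gas phase, in enthalpy, above the reactant at its lowest located minimum.

And free energy? The step comes out with a 26.7 kcal/mol barrier at ωB97M-V/def2-TZVP//B3LYP-D3(BJ)/def2-SVP in the gas phase, in free energy (harmonic, 1 atm), above the reactant at its lowest located minimum.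

What happens when the low modes are handled differently? Treated that way, the step has a 26.3 kcal/mol barrier at ωB97M-V/def2-TZVP//B3LYP-D3(BJ)/def2-SVP in the gas phase, in free energy (low modes after Grimme, 1 atm), above the reactant at its lowest located minimum.

One question remains about the kind of energy: what does the standard state do? With harmonic modes, the step shows a 26.7 kcal/mol barrier at ωB97M-V/def2-TZVP//B3LYP-D3(BJ)/def2-SVP in the gas phase, in free energy (harmonic, 1 M), above the reactant at its lowest located minimum. With the low modes treated separately, the step shows a 26.3 kcal/mol barrier at ωB97M-V/def2-TZVP//B3LYP-D3(BJ)/def2-SVP in the gas phase, in free energy (low modes after Grimme, 1 M), above the reactant at its lowest located minimum.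

Where does the step lead? The path ends with a reaction energy of -11.2 kcal/mol at ωB97M-V/def2-TZVP//B3LYP-D3(BJ)/def2-SVP in the gas phase, in electronic energy, between the minima at the two ends of the path. The same path shows a reaction energy of -10.0 kcal/mol at B3LYP-D3(BJ)/def2-SVP in the gas phase, in electronic energy, between the minima at the two ends of the path.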